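In `O=c1[cH:9][cH:7][c:4](C(F)(F)F)[cH:6]o1` a trifluoromethyl group sits on C4, right next to C6, and C6 also carries the ring oxygen. At the opposite side of the ring, C9 is bonded to the carbonyl carbon and to C7. In `[CH:2]#[C:5]c1ccco1` a furyl group sits on C5, and C2 is the terminal carbon, bearing a hydrogen.

Which bonds change? Two bonds form, C9-C2 and C6-C5, so the two alkyne carbons bridge the ring across C9 and C6. In the drawn adduct, C7-C4 is a double bond and C2-C5 is a double bond where the alkyne had a triple bond, while C9-C7 and C4-C6 are single bonds.

As drawn, from left to right, this step is a Diels-Alder reaction of a 2-pyrone with an alkyne.

What might the groups do to the two new bonds? The forecaster reasoned that the trifluoromethyl group would pull electron density from C6. The forecaster thought that C9, beside the carbonyl, would also be somewhat electron-poor, with C6 still the dominant acceptor site. It reasoned that the furyl group would donate into the alkyne and that C2 would be the nucleophilic end. The forecaster judged C5 to be the more encumbered end of the alkyne. It reasoned that the drawn pairing of C5 with C6 would differ from the matched pairing of C2 with C6. From all this one would expect C9-C2 to develop first and C6-C5 to lag.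

What shape should the path have? The forecaster pictured a single event in one stage, with a transition state that should be central.

How hard should the step be? The forecaster reasoned that an alkyne would be a poorer partner than an alkene and that the pyrone would pay a cost of its own. The matching of the two partners should give some of that back.

Now to the path itself. For its energies, barriers are counted from the complex of the two partners; unless something else is named they are given in electronic energy, in the gas phase, at B3LYP-D3(BJ)/def2-SVP. Bond orders are Wiberg bond orders in the IAO basis.

How far apart do C9 and C2 stand on the climb, and C6 and C5, the two pairs of atoms across which the new bonds must close? 26% into the stretch of the path in which the bonds change, the electronic energy at B3LYP-D3(BJ)/def2-SVP in the gas phase stands at 22.3 kcal/mol above the complex of the two partners; C9-C2 is 2.38 Å long (bond order 0.17), C6-C5 is 2.41 Å long (0.16).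

How high does the path go? The calculation puts the top of the path at a barrier of 25.1 kcal/mol in electronic energy above the complex of the two partners at B3LYP-D3(BJ)/def2-SVP in the gas phase. Beside it stands a barrier of 27.8 kcal/mol in electronic energy above the complex of the two partners at ωB97M-V/def2-TZVP//B3LYP-D3(BJ)/def2-SVP in the gas phase. The blind forecast of 22.0 kcal/mol for the barrier in electronic energy above the complex of the two partners at B3LYP-D3(BJ)/def2-SVP in the gas phase came out 3.1 kcal/mol too low.

Where on the path does that top lie? The transition state comes at 41% of the stretch of the path in which the bonds change. The blind forecast that the transition state would be central does not hold: judged by how far the bond changes have come, the transition state is early.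

Do the two new bonds change one after the other, or side by side? At the transition state, C9-C2 and C6-C5 are about equally far along. C9-C2 is half changed at 53% of the stretch of the path in which the bonds change; C6-C5 is half changed at 53% of that stretch. As to the sequence, the blind forecast that C9-C2 would change before C6-C5 along the path does not hold: along the path C9-C2 and C6-C5 change together.

Does the path break into parts? The forecast that the path would run in one stage holds: the path runs in one stage.

What do the two new bonds look like at the last point worth inspecting, on the far side of the top? 97% into the stretch of the path in which the bonds change, the electronic energy at B3LYP-D3(BJ)/def2-SVP in the gas phase stands at 16.7 kcal/mol below the complex of the two partners; C9-C2 is 1.65 Å long (bond order 0.92), C6-C5 is 1.63 Å long (0.91). At 97% of that stretch the path is not yet at its end: the energy there lies 15.2 kcal/mol above the minimum at the product end of the path. The calculation gives a -31.9 kcal/mol reaction energy in electronic energy between the minima at the two ends of the path at B3LYP-D3(BJ)/def2-SVP in the gas phase.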